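I start at the reactant end, where every bond stands as drawn on the left of `[CH2:2]=[N+:7]=[N-:9].COc1cccc([C:6]#[C:3]C)c1>>COc1cccc([C:6]2=[C:3](C)[CH2:2][N:7]=[N:9]2)c1`. I read the left side. The diazo compound is a chain of three atoms: C2 is bonded to N7, and N7 to N9. N7 carries the positive formal charge and N9 the negative one. The alkyne has its triple bond between C3 and C6. C3 carries the methyl group. C6 carries the benzene ring with the methoxy group.

Now the right side. C2 is bonded to C3, and N9 to C6, so I have two bonds to form: C2-C3 and N9-C6. The new ring has five atoms: C2, C3, C6, N9 and N7. C2-N7 is drawn double on the left and single on the right. C3-C6 is drawn triple on the left and double on the right. Both nitrogens are neutral on the right. The methyl-bearing carbon goes to the methylene end, and the carbon with the benzene ring goes to the terminal nitrogen. The methyl group and the methoxy group stay as they are in the drawing.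

The step drawn here, read from left to right, is a 1,3-dipolar cycloaddition of a diazo compound to an alkyne.

I fix my conventions before I put any energy on this. Unless something else is named, barriers are counted from the complex of the two partners and given in electronic energy, in the gas phase, at B3LYP-D3(BJ)/def2-SVP. I also want to follow the bonds. By bond order is meant the Wiberg bond order in the IAO basis.

I look at the two gaps that have to close, C2 to C3 and N9 to C6. In the calculation, the point at 3% of the stretch of the path in which the bonds change has an electronic energy at B3LYP-D3(BJ)/def2-SVP in the gas phase of 15.2 kcal/mol above the complex of the two partners, with 2.55 Å for C2-C3 (bond order 0.08), 2.69 Å for N9-C6 (0.05).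

Now the top of the climb. How high is it? The calculation finds a 22.0 kcal/mol barrier at B3LYP-D3(BJ)/def2-SVP in the gas phase, in electronic energy, above the complex of the two partners. Beside it stands a 23.8 kcal/mol barrier at ωB97M-V/def2-TZVP//B3LYP-D3(BJ)/def2-SVP in the gas phase, in electronic energy, above the complex of the two partners.

I commit to the path from here. Where does the transition state lie? The transition state lies at 27% of the stretch of the path in which the bonds change. How far have the bond changes come there? Judged by how far the bond changes have come at the transition state, 26% on average (under 40% early, over 60% late), the transition state is early; the per cent of the stretch says where it lies on the way, which is another measure.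

Next I take the two new bonds. Do they change together or one after the other? Along the path C2-C3 changes before N9-C6. Where does each reach the middle of its change? C2-C3 reaches half of its change at 37% of the stretch of the path in which the bonds change, and N9-C6 reaches half of its change at 59% of that stretch. The path has a single stage.

Now I return to C2-C3 and N9-C6, the two bonds that close the ring. Along the computed path, the point at 97% of the stretch of the path in which the bonds change has an electronic energy at B3LYP-D3(BJ)/def2-SVP in the gas phase of 30.6 kcal/mol below the complex of the two partners, with 1.51 Å for C2-C3 (bond order 1.00), 1.58 Å for N9-C6 (0.96).

At 97% of that stretch the path is not yet at its end: the energy there lies 16.9 kcal/mol above the minimum at the product end of the path. The calculation gives a reaction energy of -47.5 kcal/mol at B3LYP-D3(BJ)/def2-SVP in the gas phase, in electronic energy, between the minima at the two ends of the path.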